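`CC[C:8]#[N+:6][CH2-:1].CCO[C:4]#[CH:7]>>CCO[C:4]1=[CH:7][CH2:1][N:6]=[C:8]1CC`

`CC[C:8]#[N+:6][CH2-:1].CC(C)[C:4]#[CH:7]>>CC[C:8]1=[N:6][CH2:1][CH:7]=[C:4]1C(C)C`

The pair shown is made of two reactions of a single class: each time, from left to right as drawn, a 1,3-dipolar cycloaddition of a nitrile ylide to an alkyne.

Both reactions start from the same nitrile ylide, a three-atom chain running from the methylene end C1, which bears the negative charge, through the positive N6 to C8, which carries an ethyl group. The link between the nitrogen and C8 is a carbon-nitrogen triple bond. The partner on the left-hand side is a terminal alkyne in each member, with C4 triple-bonded to C7 and a hydrogen on C7. The right-hand side is a single neutral molecule in each case, with a five-membered ring of C1, N6, C8, C4 and C7. It has two bonds that the left-hand side lacks: C8-C4 and C1-C7 are new. No bond is gone outright. C4-C7 is a double bond on the right-hand side, the carbon-nitrogen triple bond is a double bond there too, and the two formal charges are gone.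

The one group that changes sits on C4, one end of the new C8-C4 bond. In the ethoxy member it is an ethoxy group, attached through its oxygen. In the isopropyl member it is an isopropyl group, attached through its central carbon. On the left-hand side C4 is the alkyne carbon, and on the right-hand side it is a ring carbon, so on both sides the group stands directly on an atom whose bonds change.

A reaction energy is, for both members, the difference between the separate, relaxed molecules of the two sides, left-hand side subtracted from right-hand side; reactants and products keep the structures optimised at B3LYP-D3(BJ)/def2-SVP, at whichever level their energy is computed; a difference of 1.0 kcal/mol or less is too close to call; above that, the lower reaction energy is the more negative or less positive one; the four reaction energies are electronic energies, computed for the gas phase.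

The ethoxy member has a reaction energy of -102.7 kcal/mol at B3LYP-D3(BJ)/def2-SVP, the isopropyl member one of -92.9 kcal/mol; the ethoxy member's reaction energy is the lower of the two, by 9.8 kcal/mol.

Taken at B3LYP-D3(BJ)/def2-TZVP, the reaction energy is -97.2 kcal/mol in the ethoxy member's case and -86.8 kcal/mol in the isopropyl member's; the difference comes to 10.4 kcal/mol, and the lower value belongs to the ethoxy member.

The isopropyl member's reaction energy less the ethoxy member's equals the energy of an exchange on paper, in which the isopropyl member's reaction runs forwards and the ethoxy member's backwards.

Putting B3LYP-D3(BJ)/def2-TZVP in place of B3LYP-D3(BJ)/def2-SVP shifts the ethoxy member's reaction energy by +5.5 kcal/mol and the isopropyl member's by +6.1 kcal/mol: the difference goes from +9.8 kcal/mol to +10.4 kcal/mol, a change of 0.6 kcal/mol.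

Within the class (330 counted pairs from 305 reactions), a reaction energy shifts by 5.7 kcal/mol in the median, a difference by 0.3 kcal/mol (sizes only); eight in ten differences change by 0.6 kcal/mol at most; ranking is possible at B3LYP-D3(BJ)/def2-SVP for 193 pairs: at B3LYP-D3(BJ)/def2-TZVP the ranking comes out the same in 174, opposite in none, too close to call in 19; the pairs counted for the class include this pair.

In the case of one more pair from this class, carry the difference at B3LYP-D3(BJ)/def2-SVP over unchanged; eight times out of ten the difference at B3LYP-D3(BJ)/def2-TZVP lies within 0.6 kcal/mol of that; the ranking is kept in 174 of 193 ranked pairs; one reaction energy alone shifts by 5.7 kcal/mol in the median, at least double the 0.3 kcal/mol of a difference; agreement between the two settings is counted; the accuracy of either level is a separate matter.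

The rule, applied to this pair, misses by 0.6 kcal/mol, within the 0.6 kcal/mol allowed; at B3LYP-D3(BJ)/def2-SVP as at B3LYP-D3(BJ)/def2-TZVP, the lower reaction energy belongs to the ethoxy member.

How often such an estimate holds was counted on some computed cases of the class; for further cases it may hold less often.

The reaction energies are better taken from ωB97M-V/def2-TZVP, which on the same geometries gives -106.6 kcal/mol for the ethoxy member and -95.9 kcal/mol for the isopropyl member.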